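In `CCOC(=O)c1ccc(/N=C/c2ccc(/C=N/c3ccc(C(=O)OCC)c(OC[CH:4]=[CH2:9])[c:3]3)cc2)cc1O>>CCOC(=O)c1ccc(/N=C/c2ccc(/C=N/c3ccc(C(=O)OCC)c4[c:3]3[C@H:4]([CH2:9])CO4)cc2)cc1O`, the radical carbon C3 is a ring carbon flanked by two substituted ring positions: one neighbour bears the imine nitrogen and the other bears the allyloxy oxygen. That oxygen is joined to a methylene group, which in turn carries C4, and C4 is doubly bonded to the terminal carbon C9. An ester group sits on the ring carbon next to the oxygen-bearing position. At the far end of the imine chain, a further ring bears an ester group and a hydroxy group. The reaction is a five-membered ring closure by an aryl radical on an allyl group. Which bonds have to change? One bond forms, C4-C3, and no bond breaks as drawn. C9-C4 becomes single. The radical centre stands on C3 in the reactant and on C9 in the product, where C4 carries C9 as a methylene radical. How long are these two bonds at the saddle point, and how do they compare with the two minima? The reactant has a C9-C4 distance of 1.32 Å at the path's reactant end. The transition state has C4-C3 measuring 2.36 Å at the saddle point and a C9-C4 distance of 1.34 Å in the transition structure. The product has C4-C3 of length 1.52 Å at the path's end and a C9-C4 distance of 1.49 Å at the product end of the path. How high is the barrier to this ring closure, and where does the step end? The origin of coordinates and energies is a neural network potential, OrbMol v2. Here gas-phase free energy (298 K, 1 atm, Grimme's treatment of low modes) is meant, measured from the minimum on the reactant side. The computation finds a 3.3 kcal/mol barrier. The step as drawn has a reaction energy that comes to -36.1 kcal/mol between the two end minima. The path was followed from one starting conformer. The potential was trained to match ωB97M-V in def2-TZVPD.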